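What could the forecaster see? It saw the two structures, the bonds that change, the level and the medium. It saw no number of the calculation. I begin where it began, with the drawing: `C[CH:3]=[N+:7]=[N-:1].c1coc(C[C:2]#[CH:6])n1>>C[C@@H:3]1[N:7]=[N:1][CH:6]=[C:2]1Cc1ncco1`. As drawn, from left to right, this step is a 1,3-dipolar cycloaddition of a diazo compound to an alkyne. Partner A is `C[CH:3]=[N+:7]=[N-:1]`, which bears N1, C3 and N7, and partner B is `[CH:6]#[C:2]Cc1ncco1`, which bears C2 and C6.

I read the atoms off one by one. C3 carries a methyl group and one hydrogen. N7 sits between C3 and N1. C2 and C6 start out joined by a triple bond and end joined by a double bond. C6 bears a hydrogen. C2 bears a methylene that links it to the oxazole ring. Two bonds form, C3-C2 and N1-C6, and a ring of five atoms closes. C3-N7 drops to a single bond. That much is plain from the drawing.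

Now the reasoning from those structures. The forecaster reasoned that C3 was the nucleophilic end of the dipole. The forecaster thought the methyl group would add to the electron density there. It reasoned that N1 was the less nucleophilic terminus. The forecaster judged that the distant oxazolylmethyl group would do little to polarise C6. The forecaster expected C3-C2 to be noticeably shorter than N1-C6 at the saddle point. It also thought the group on C2 would keep the carbon-carbon contact from getting too short. The forecaster judged the alkyne unactivated and the dipole reactive, and it guessed one figure for the barrier above the complex of the two partners. It expected the ring closure to release a great deal of energy. It reasoned that this release would put the saddle point early, with both forming bonds still long.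

I stop there and turn to the calculation. I take the shape of the path now. The path runs in one stage. The saddle point carries a single imaginary frequency of 457i cm-1.

Geometry comes next. The optimised structure has C3-C2 at 2.28 Å at the transition state. The forecast of 2.22 Å for C3-C2 turned out 0.06 Å too short, which counts as a hit. The other forming bond comes in at N1-C6 at 2.31 Å. The forecast of 2.48 Å for N1-C6 turned out 0.17 Å too long. In the product ring I find C3-C2 at 1.50 Å at the product end of the path and N1-C6 at 1.43 Å.

How far have the bonds come? I need a definition before I answer. By bond order is meant the Wiberg bond order in the IAO basis, by charge the IAO charge, at B3LYP-D3(BJ)/def2-SVP. The two new contacts show a C3-C2 bond order of 0.29 at the transition state and an N1-C6 bond order of 0.26. The atoms of the old framework show a C3-N7 bond order of 1.31, a C2-C6 bond order of 2.57 and an N7-N1 bond order of 2.29. C3-C2 has made 29% of its change in bond order, and N1-C6 has made 23% of its change in bond order. On average the two forming bonds stand at 26% of their change in bond order. The blind forecast that the transition state would be early holds: the saddle point is early.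

I check the charge between the molecules. Partner A has given up 0.11 e of charge at the transition state, and partner B has taken up 0.11 e of charge at the transition state.

Energies are all that remain, and I fix the scale for them now. What follows is electronic energy at ωB97M-V/def2-TZVP on geometries from B3LYP-D3(BJ)/def2-SVP in the gas phase, with each barrier counted from the complex of the two partners, wherever nothing else is named. What does reaching the saddle point cost each molecule? The electronic distortion energy of partner B at B3LYP-D3(BJ)/def2-SVP in the gas phase, 10.7 kcal/mol, is smaller than that of partner A, 15.8 kcal/mol. Against that cost stands an electronic interaction energy of -17.7 kcal/mol between the two distorted partners at the transition state at B3LYP-D3(BJ)/def2-SVP in the gas phase. Across the path from end to end I find a -55.0 kcal/mol reaction energy in electronic energy between the minima at the two ends of the path at ωB97M-V/def2-TZVP//B3LYP-D3(BJ)/def2-SVP in the gas phase.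

One question is left: how high is the barrier? Level after level on the same structures (the saddle point and the minima on both sides, from B3LYP-D3(BJ)/def2-SVP), the barrier in electronic energy above the complex of the two partners in the gas phase reads 15.9 kcal/mol at B3LYP-D3(BJ)/def2-SVP, 14.8 kcal/mol at B3LYP-D3(BJ)/6-31G(d), 18.4 kcal/mol at M06-2X/6-311+G(d,p), 18.5 kcal/mol at ωB97X-D/def2-SVP and 18.0 kcal/mol at ωB97M-V/def2-TZVP. The blind forecast of 18.0 kcal/mol for the barrier in electronic energy above the complex of the two partners at ωB97M-V/def2-TZVP//B3LYP-D3(BJ)/def2-SVP in the gas phase turned out exactly right, which counts as a hit.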